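The bonds to be made and broken stand in the reaction as drawn, `C[C:2]#[CH:8].COc1cccc([S:3][OH:5])c1>>COc1cccc([S@:3]([C:2](C)=[CH2:8])=[O:5])c1`: C8-H5 and C2-S3 form, and O5-H5 breaks. As drawn, from left to right, this step is a syn addition of a sulfenic acid to an alkyne over five centres, giving the vinyl sulfoxide. The alkyne is propyne, and its two carbons differ: C8 is the terminal carbon and bears one hydrogen, while C2 is the internal carbon and bears the methyl group. The sulfenic acid has a benzene ring with a methoxy group meta to the sulfur. S3 is bonded to that ring and to O5, and O5 bears H5, the hydrogen that is transferred. In the product, C8-C2 is a double bond; C8 is a methylene end bearing the former H5 and its original hydrogen, and C2 bears the methyl group and S3. S3 bears the aryl ring, C2 and O5, which is drawn doubly bonded to it as the sulfoxide oxygen. S3 is drawn as a stereocentre. Geometries from B3LYP-D3(BJ)/def2-SVP; on them electronic energies in the gas phase, barriers from the separated molecules. At B3LYP-D3(BJ)/def2-SVP this step's barrier is 6.4 kcal/mol, at ωB97M-V/def2-TZVP 12.6 kcal/mol: a move by +6.2 kcal/mol. Computed alike, 338 steps of its class show a median move of +6.1 kcal/mol; the middle eight tenths reach from +5.4 kcal/mol to +6.8 kcal/mol: this step lies inside that span. The ωB97M-V/def2-TZVP barrier of a next step computed alike is estimated from its B3LYP-D3(BJ)/def2-SVP barrier by adding the class's median, and 0.7 kcal/mol is the allowance: eight of ten or more of the steps counted came within the allowance. With no median added, this step's two barriers, 6.4 kcal/mol and 12.6 kcal/mol, are 6.2 kcal/mol apart; the sum with the median is 12.5 kcal/mol, 0.1 kcal/mol the distance left: within the allowance. This step is itself among the 338 steps counted.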